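The bonds to make and to break are read from the labels of the reaction `CC(=O)O[C:9](=[CH2:1])[N-:5][N+:7]#[C:2]c1ccccc1>>CC(=O)O[C:9]1=[N:5][N:7]=[C:2](c2ccccc2)[CH2:1]1`. As drawn, from left to right, this step is a 1,5-electrocyclisation of an N-vinyl nitrile imine. The reactant `[CH2:1]=[C:9]([N-:5][N+:7]#[C:2]c1ccccc1)OC(C)=O` is an open chain of five heavy atoms, running from C1 through C9, N5 and N7 to C2. C1 is a terminal methylene carbon: it carries two hydrogens and is joined to C9 by a double bond. C9 bears an acetoxy group through the ester oxygen and is joined to N5 by a single bond. N5 carries a formal negative charge and its neighbour N7 a formal positive charge, so the reactant as a whole is neutral. N7 is joined to C2 by a triple bond, and C2, the other end of the chain, carries a phenyl group. The one bond to be made is C2-C1, a new bond between the two ends of the chain. No bond breaks outright, and the remaining three changes are changes of bond order. N5-C9 rises to a double bond. C2-N7 drops from a triple to a double bond. C9-C1 drops to a single bond. The link between the two nitrogens is drawn single on both sides of the reaction. The acetoxy group stays on C9 and the phenyl group stays on C2. The product `CC(=O)O[C:9]1=[N:5][N:7]=[C:2](c2ccccc2)[CH2:1]1` is a five-membered ring of C1, C2, N7, N5 and C9, with two adjacent nitrogens and no formal charges, and C1 is now a ring methylene bonded to both C2 and C9. Barriers from the reactant at its lowest located minimum, in electronic energy, in the gas phase, on geometries optimised at B3LYP-D3(BJ)/def2-SVP. 19.3 kcal/mol at B3LYP-D3(BJ)/def2-SVP, 17.8 kcal/mol at B3LYP-D3(BJ)/def2-TZVP: this step's barrier moves by -1.5 kcal/mol between the two. The 99 steps of its class computed alike show -1.2 kcal/mol in the median for that change, eight of ten between -1.5 kcal/mol and -0.8 kcal/mol: this step lies at the lower edge of that span. A next step of this class computed alike: its barrier at B3LYP-D3(BJ)/def2-SVP plus the class's median, give or take 0.4 kcal/mol, is what to expect at B3LYP-D3(BJ)/def2-TZVP: it held in eight of ten or more of these steps. On this step itself 19.3 kcal/mol with the median added gives 18.1 kcal/mol, 0.3 kcal/mol from the 17.8 kcal/mol at B3LYP-D3(BJ)/def2-TZVP: within that allowance; with nothing added the two barriers lie 1.5 kcal/mol apart; this step is one of the 99 steps counted.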